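At the reactant end of the path two separate molecules stand side by side. One is `CC[C:7](C(=O)OC)=[N+:3]=[N-:4]`, in which C7 bears an ethyl group and a methyl ester group and is drawn with a double bond to N3, which in turn is drawn with a double bond to the terminal N4; N3 carries the formal positive charge and N4 the formal negative one. The other is `N#C[C:8](C#N)=[CH2:2]`, an alkene whose C8 bears two cyano groups and whose C2 is an unsubstituted methylene end. The product, `CC[C@:7]1(C(=O)OC)[N:3]=[N:4][CH2:2][C:8]1(C#N)C#N`, is a ring of five atoms as drawn, made up of C7, N3, N4, C2 and C8.

Reading the two sides against each other gives the list of changes. C7-C8 forms and N4-C2 forms. C7-N3 drops to a single bond, and C8-C2 drops to a single bond as well. The formal charges on the two nitrogen atoms are gone in the product, and C7 becomes a stereocentre with four different neighbours. At the saddle point the reacting atoms form a ring of five atoms, and the ester carbonyl group is s-trans to the reacting C7-N3 double bond.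

The drawn structures leave several matters open. How high does the energy stand along the way, and where on the path does its maximum lie? Which of the two new bonds has come further at that maximum? Does the path pass through one stage or through several?

Two conventions are needed before any number is placed. On the energies, unless something else is named, an energy here is an electronic energy at B3LYP-D3(BJ)/def2-SVP in the gas phase, and a barrier is counted from the complex of the two partners. On the electronic descriptors, the charges are IAO charges and the bond orders are of Wiberg's kind, in the IAO basis.

The place to start looking is the pair of contacts between the two molecules, the carbon-carbon contact at the substituted ends and the nitrogen-carbon contact at the methylene end. In the calculation, at 3% of the stretch of the path in which the bonds change the electronic energy at B3LYP-D3(BJ)/def2-SVP in the gas phase is 4.2 kcal/mol above the complex of the two partners, with C7-C8 at 2.84 Å (bond order 0.05), N4-C2 at 2.44 Å (0.11).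

The next thing to ask is where the top of the profile stands. According to the computed path, the transition state lies at 44% of the stretch of the path in which the bonds change, and judged by how far the bond changes have come, the transition state is early. The climb itself comes out as a 15.1 kcal/mol barrier in electronic energy above the complex of the two partners at B3LYP-D3(BJ)/def2-SVP in the gas phase. A single-point refinement on the same geometry yields a 16.3 kcal/mol barrier in electronic energy above the complex of the two partners at ωB97M-V/def2-TZVP//B3LYP-D3(BJ)/def2-SVP in the gas phase.

How do the two new bonds compare at that geometry? By the computed bond orders, N4-C2 is further along than C7-C8 at the transition state. Each bond also has its own marker of progress: N4-C2 is half changed at 42% of the stretch of the path in which the bonds change, and C7-C8 is half changed at 66% of that stretch. On the question of stages, the path has a single stage.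

What remains is the product end, where the same two contacts are to be inspected again, now as ring bonds. Close to the end of the computed path, at 96% of the stretch of the path in which the bonds change the electronic energy at B3LYP-D3(BJ)/def2-SVP in the gas phase is 3.1 kcal/mol below the complex of the two partners, with C7-C8 at 1.79 Å (bond order 0.78), N4-C2 at 1.48 Å (0.99).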